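Start with what hangs on the reacting carbons. The diene `F/[CH:2]=[CH:1]/[CH:6]=[CH2:3]` carries a fluorine on C2, while its other terminus, C3, is a plain methylene end. The alkene partner `CC(=O)[C:8](C)=[CH2:9]` has an acetyl group and a methyl group on C8, and C9 is again a plain methylene end. Two bonds form: C3-C9 is a new bond between the two methylene ends, and C2-C8 is a new bond between the fluorine-bearing carbon and the carbon with acetyl and methyl. C3-C6, C1-C2 and C9-C8 each drop to a single bond, and C6-C1 rises to a double bond. The product `CC(=O)[C@]1(C)CCC=C[C@@H]1F` is a cyclohexene. At the transition state the reacting atoms form a ring of six atoms, the diene is s-cis and the approach is endo.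

How high is the barrier of this one saddle point? Which kind of energy is meant, and from where is the climb counted? A convention comes before any figure: unless something else is named, an energy here is an electronic energy at ωB97M-V/def2-TZVP on geometries from B3LYP-D3(BJ)/def2-SVP in the gas phase, and a barrier is counted from the separated molecules.

On that footing the calculation finds a 17.6 kcal/mol barrier in electronic energy above the separated molecules at ωB97M-V/def2-TZVP//B3LYP-D3(BJ)/def2-SVP in the gas phase. The same saddle point can be quoted in several other ways, taken here one at a time. With vibrations in their ground state included, the result is a 19.7 kcal/mol barrier in electronic energy with zero-point energy above the separated molecules at ωB97M-V/def2-TZVP//B3LYP-D3(BJ)/def2-SVP in the gas phase. The enthalpy version is an 18.7 kcal/mol barrier in enthalpy above the separated molecules at ωB97M-V/def2-TZVP//B3LYP-D3(BJ)/def2-SVP in the gas phase. What does the step to free energy do? The computed value is a 33.5 kcal/mol barrier in free energy (harmonic, 1 atm) above the separated molecules at ωB97M-V/def2-TZVP//B3LYP-D3(BJ)/def2-SVP in the gas phase.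

Soft vibrations can be handled in another way. In the treatment after Grimme the entropy of every vibration is blended between a harmonic oscillator and a free rotor, leaning toward the rotor as the vibration gets softer, while zero-point energy and enthalpy stay harmonic. Handled that way, the saddle point has a 33.7 kcal/mol barrier in free energy (low modes after Grimme, 1 atm) above the separated molecules at ωB97M-V/def2-TZVP//B3LYP-D3(BJ)/def2-SVP in the gas phase.

Then comes the standard state. With the harmonic treatment, the change of standard state leads to a 31.6 kcal/mol barrier in free energy (harmonic, 1 M) above the separated molecules at ωB97M-V/def2-TZVP//B3LYP-D3(BJ)/def2-SVP in the gas phase. With the soft modes treated after Grimme, it leads to a 31.8 kcal/mol barrier in free energy (low modes after Grimme, 1 M) above the separated molecules at ωB97M-V/def2-TZVP//B3LYP-D3(BJ)/def2-SVP in the gas phase.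

The other open question is the starting point. The two partners can settle into a complex on the way to the saddle point, and the count may begin there. From that zero the optimised structures yield an 18.8 kcal/mol barrier in electronic energy above the complex of the two partners at ωB97M-V/def2-TZVP//B3LYP-D3(BJ)/def2-SVP in the gas phase. In free energy the same zero comes with a 23.5 kcal/mol barrier in free energy (harmonic, 1 M) above the complex of the two partners at ωB97M-V/def2-TZVP//B3LYP-D3(BJ)/def2-SVP in the gas phase.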